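Student: When the enamine meets the cumulene, what happens to each bond along the way, and how high is the climb?

Tutor: Let us begin at the reactant end, with both molecules still as drawn. One is `C=C=[C:8]=[CH2:7]`, a chain of four carbons joined by three double bonds in a row; C7 is a terminal methylene carbon and C8 is its neighbour. The other is `C/[CH:1]=[CH:9]\[NH2:4]`: a methyl group sits on C1, C1 is doubly bonded to C9, and C9 carries the amino nitrogen N4, which holds H4. The product is `[H]/[N:4]=[CH:9]/[CH:1](C)[C:8](=C=C)[CH3:7]`.

Compare the two sides. C1-C8 forms and joins the two carbon skeletons. H4-C7 forms, so the methylene end becomes a methyl group. N4-H4 breaks. Around these three, the double bonds move along: N4-C9 rises to a double bond, C9-C1 drops to a single bond, and C7-C8 drops to a single bond. Trace the atoms involved, N4, H4, C7, C8, C1, C9 and back to N4, and you count a ring of six atoms at the transition state.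

That leaves several things open. Where on the path does the top of the hill lie? How far has each of the three bonds come there? Does the hydrogen travel in a separate stage of its own? And how high is the barrier?

Two conventions are needed for the walk. On energies, barriers are counted from the complex of the two partners; unless something else is named they are given in electronic energy, in the gas phase, at B3LYP-D3(BJ)/def2-SVP. On the bonds, bond orders are Wiberg bond orders in the IAO basis and charges are IAO charges.

Now start walking, and watch three things: the gap between the two carbons, the gap between H4 and its new carbon, and the grip of nitrogen on H4. The calculation finds that 24% into the stretch of the path in which the bonds change, the electronic energy at B3LYP-D3(BJ)/def2-SVP in the gas phase stands at 18.9 kcal/mol above the complex of the two partners; H4-C7 is 1.97 Å long (bond order 0.08), C1-C8 is 2.25 Å long (0.20), N4-H4 is 1.03 Å long (0.83).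

Next look for the summit. According to the calculation, the transition state lies at 46% of the stretch of the path in which the bonds change. Just beyond it the same three distances are worth reading again: 51% into the stretch of the path in which the bonds change, the electronic energy at B3LYP-D3(BJ)/def2-SVP in the gas phase stands at 22.9 kcal/mol above the complex of the two partners; H4-C7 is 1.67 Å long (bond order 0.26), C1-C8 is 1.95 Å long (0.53), N4-H4 is 1.14 Å long (0.64).

Which of the bonds has come further at the top? The calculation finds that C1-C8 is further along than H4-C7 at the transition state, and that at the transition state, N4-H4 and H4-C7 are about equally far along. As for a separate stage for the hydrogen, the path has a single stage.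

Your last question was the height. For the climb the calculation gives a barrier of 23.3 kcal/mol in electronic energy above the complex of the two partners at B3LYP-D3(BJ)/def2-SVP in the gas phase. On the same geometries, the second method gives a barrier of 27.2 kcal/mol in electronic energy above the complex of the two partners at ωB97M-V/def2-TZVP//B3LYP-D3(BJ)/def2-SVP in the gas phase.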